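`COc1ccc([C:9]2=[N:3][C@@H:8](C)[CH2:4]2)cc1>>COc1ccc([C:9](/[N:3]=[CH:8]/C)=[CH2:4])cc1`

`C[C@@H:8]1[CH2:4][C:9](CC#N)=[N:3]1>>C/[CH:8]=[N:3]/[C:9](CC#N)=[CH2:4]`

One class holds both reactions shown: taken from left to right as drawn, either one is a four-electron ring opening of a 1-azetine.

In the 4-methoxyphenyl member and the cyanomethyl member alike, the left-hand side is a four-membered ring of one nitrogen and three carbons, with one double bond in the ring. Around that ring the atoms run C9, N3, C8, C4: C9 is double-bonded to N3, C8 is a stereocentre carrying a methyl group and one hydrogen, and C4 is a methylene carbon bonded to C8 and C9. The right-hand side of each reaction is an open chain: C4 is a terminal methylene end on C9, and N3 links C9 to C8. The C4-C8 bond breaks. C4-C9 rises to a double bond, N3-C8 rises to a double bond, and C9-N3 drops to a single bond; the stereocentre at C8 is gone. The one group that changes is the substituent on C9. The 4-methoxyphenyl member has a 4-methoxyphenyl group there, bonded through a carbon of its benzene ring; the cyanomethyl member has a cyanomethyl group, bonded through its methylene carbon, with the cyano group one carbon away from C9. On both sides this group sits directly on C9, an atom whose bonds change: a ring atom on the left-hand side, the chain carbon between C4 and N3 on the right-hand side.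

What is compared throughout is the reaction energy at B3LYP-D3(BJ)/def2-SVP in the gas phase; neither kind of energy has structures of its own: structures and harmonic frequencies are those of B3LYP-D3(BJ)/def2-SVP; either member's reaction energy is a difference between the reactant and the product, each at its lowest located minimum: right-hand side less left-hand side; lower means more negative or less positive, and a lower member is named only where the two differ by more than 1.0 kcal/mol; in the zero-point-corrected energy each molecule's electronic energy is raised by the zero-point energy of its harmonic vibrations.

For the reaction energy in electronic energy the calculation returns -3.8 kcal/mol for the 4-methoxyphenyl member and -7.5 kcal/mol for the cyanomethyl member, so that the cyanomethyl member lies 3.7 kcal/mol lower.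

In the zero-point-corrected energy the 4-methoxyphenyl member shows a reaction energy of -5.0 kcal/mol, the cyanomethyl member one of -8.6 kcal/mol: a difference of 3.6 kcal/mol, and the cyanomethyl member lies lower.

On paper, the cyanomethyl member's reaction forwards and the 4-methoxyphenyl member's backwards add up to an exchange, whose energy is the cyanomethyl member's reaction energy less the 4-methoxyphenyl member's.

Between electronic energy and the zero-point-corrected energy the shifts in reaction energy are -1.2 kcal/mol for the 4-methoxyphenyl member, -1.1 kcal/mol for the cyanomethyl member; the difference was -3.7 kcal/mol and becomes -3.6 kcal/mol: a change of 0.1 kcal/mol.

For this class the count runs over 313 pairs, which draw on 264 reactions: the median shift of a reaction energy is 0.9 kcal/mol in size, the median change of a difference 0.2 kcal/mol; eight in ten differences change by 0.3 kcal/mol or less; ranking is possible in electronic energy for 232 pairs: in the zero-point-corrected energy the ranking comes out the same in 228, opposite in none, too close to call in 4; this pair was itself counted.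

If a further pair from the class is to be judged, the difference in electronic energy serves as the estimate in the zero-point-corrected energy, to within 0.3 kcal/mol eight times out of ten; in 228 of the 232 ranked pairs the lower member stays the same; for a single reaction energy the median shift is 0.9 kcal/mol, two times the difference's 0.2 kcal/mol or more; the 0.3 kcal/mol reflects how the differences scatter, not how accurate the harmonic treatment is.

The rule, applied to this pair, misses by 0.1 kcal/mol, within the 0.3 kcal/mol allowed; the cyanomethyl member stays the lower member, in electronic energy and in the zero-point-corrected energy.

How often such an estimate holds was counted on some computed cases of the class; for further cases it may hold less often.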